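`FC(F)(F)[C:5](=[CH2:7])[CH2:8][CH2:6][C:2](C(F)(F)F)=[CH2:3]`

Question: how high is the barrier of the boat-shaped rearrangement of `C=C(CCC(=C)C(F)(F)F)C(F)(F)F`, and from where and by which method is it counted?

Read the structure as drawn. C5 and C2 each carry a trifluoromethyl group and a terminal methylene, C7 on C5 and C3 on C2. Between them runs a chain of two methylenes, C8 and C6. In the step, C7-C3 forms and C8-C6 breaks. C5-C8 rises to a double bond, and so does C6-C2. C7-C5 drops to a single bond, as does C2-C3. The reacting atoms form a ring of six atoms at the transition state, in the boat shape. The product `C=C(CCC(=C)C(F)(F)F)C(F)(F)F` is the same compound as the reactant.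

The forecaster reasoned that a rearrangement joining identical compounds should leave the energy unchanged. For the barrier, the forecaster thought of the unsubstituted parent diene in its chair path as the reference. It reasoned that the trifluoromethyl groups on C5 and C2 would take a small amount off that reference, since they should stabilise radical character only weakly. The forecaster expected the boat to cost extra, because the two allyl parts would face each other eclipsed.

Now the convention: the level is ωB97M-V/def2-TZVP//B3LYP-D3(BJ)/def2-SVP in the gas phase and the energies are given in electronic energy, unless something else is named; a barrier is counted from the reactant at its lowest located minimum. On the balance of the two sides, the blind forecast of 0.0 kcal/mol for the reaction energy in electronic energy between the separate, relaxed molecules of the two sides at ωB97M-V/def2-TZVP//B3LYP-D3(BJ)/def2-SVP in the gas phase was exactly right, which counts as a hit. For the climb to the saddle point the calculation gives a 45.4 kcal/mol barrier in electronic energy above the reactant at its lowest located minimum at ωB97M-V/def2-TZVP//B3LYP-D3(BJ)/def2-SVP in the gas phase. The blind forecast of 40.0 kcal/mol for the barrier in electronic energy above the reactant at its lowest located minimum at ωB97M-V/def2-TZVP//B3LYP-D3(BJ)/def2-SVP in the gas phase was 5.4 kcal/mol too low.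

The starting point of the count comes next. The same saddle point also has a 44.7 kcal/mol barrier in electronic energy above the minimum at the reactant end of the path at ωB97M-V/def2-TZVP//B3LYP-D3(BJ)/def2-SVP in the gas phase.

Then the method is varied while the geometries stay the same: on the geometries optimised at B3LYP-D3(BJ)/def2-SVP, the saddle point's and those of the minima on both sides, the barrier in electronic energy above the reactant at its lowest located minimum in the gas phase comes to 39.5 kcal/mol at B3LYP-D3(BJ)/def2-SVP, 38.5 kcal/mol at B3LYP-D3(BJ)/6-31G(d), 41.8 kcal/mol at PBE0-D3(BJ)/def2-SVP, 46.3 kcal/mol at ωB97X-D/def2-TZVP and 45.4 kcal/mol at ωB97M-V/def2-TZVP. Against the level of the geometry itself, going from B3LYP-D3(BJ)/def2-SVP to B3LYP-D3(BJ)/6-31G(d)//B3LYP-D3(BJ)/def2-SVP, in electronic energy in the gas phase, moves the barrier, counted from the reactant at its lowest located minimum, by 0.9 kcal/mol, which counts as about the same. With another functional in the same basis, going from B3LYP-D3(BJ)/def2-SVP to PBE0-D3(BJ)/def2-SVP//B3LYP-D3(BJ)/def2-SVP, in electronic energy in the gas phase, raises the barrier, counted from the reactant at its lowest located minimum, by 2.4 kcal/mol. Finally, going from B3LYP-D3(BJ)/def2-SVP to ωB97X-D/def2-TZVP//B3LYP-D3(BJ)/def2-SVP, in electronic energy in the gas phase, raises the barrier, counted from the reactant at its lowest located minimum, by 6.8 kcal/mol.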